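`CO/[CH:4]=[CH:3]/[CH:5]=[CH:1]/C.FC(F)(F)[CH:2]=[O:8]>>CO[C@H:4]1[CH:3]=[CH:5][C@@H:1](C)[C@@H:2](C(F)(F)F)[O:8]1`

`C/[CH:1]=[CH:5]/[CH:3]=[CH:4]/Cl.FC(F)(F)[CH:2]=[O:8]>>C[C@H:1]1[CH:5]=[CH:3][C@@H:4](Cl)[O:8][C@H:2]1C(F)(F)F`

As drawn, from left to right, either reaction is a hetero-Diels-Alder reaction of a diene with a heterodienophile.

The methoxy member carries a methoxy group on C4 of the diene, and the chloro member carries a chlorine atom on that same carbon; every other atom of the two reactant pairs is the same. In either member the diene is a chain of four carbons, C1, C5, C3 and C4, with double bonds C1-C5 and C3-C4 and a methyl group on C1. The heterodienophile is an aldehyde with a double bond C2-O8 and a trifluoromethyl group on C2. In both reactions two new bonds form, C1-C2 and C4-O8, and no connection between atoms is broken. C1-C5, C3-C4 and C2-O8 each drop to a single bond, and C5-C3 rises to a double bond. The changed group sits directly on a reacting atom: C4 is the end of the diene that takes up the new bond to O8. The methyl group stands on the opposite end, C1. Each product is a ring of six atoms, C4, C3, C5, C1, C2 and O8, and the ring keeps all three substituents, with the varied group on C4, bonded to the same carbon as ring atom O8.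

All barriers here come from one level, B3LYP-D3(BJ)/def2-SVP, in the gas phase; a gap is called only where it is larger than 1.0 kcal/mol; both kinds of energy are computed on one set of geometries, optimised at B3LYP-D3(BJ)/def2-SVP, with the harmonic frequencies from there; for either member a barrier is the height above the separated molecules; 298.15 K and 1 atm, ideal gas, are the conditions of the free energies; the free energy, unlike the electronic energy, counts that two separate molecules give up free motion to reach one saddle point. In electronic energy one finds a barrier of 4.5 kcal/mol for the methoxy member and of 11.6 kcal/mol for the chloro member, a gap of 7.1 kcal/mol with the methoxy member as the lower. The barriers in free energy are 20.6 kcal/mol for the methoxy member and 27.6 kcal/mol for the chloro member; the gap is 7.0 kcal/mol, and the lower barrier is the methoxy member's. Between electronic energy and free energy the two barriers move by +16.1 kcal/mol (the methoxy member) and +16.0 kcal/mol (the chloro member); the gap between the two, counted as the chloro member's barrier less the methoxy member's, changes from +7.1 kcal/mol to +7.0 kcal/mol, by 0.1 kcal/mol. Among 509 counted pairs that 516 reactions of the class form, 15.2 kcal/mol is the median size of a barrier's move and 0.4 kcal/mol that of a gap's; eight of ten gaps move by 0.7 kcal/mol or less; 357 of the pairs have a gap that is called in electronic energy: in free energy the order is kept in 325 of these, turned round in none and too close to call in 32; this pair is one of those counted. With a further pair of the class in view, the estimate of the gap in free energy is the gap in electronic energy, to within 0.7 kcal/mol in eight cases of ten; a barrier by itself moves by 15.2 kcal/mol in the median, at least twice as far as a gap (0.4 kcal/mol); what is counted is what the change of the kind of energy does to a pair's gap, not the error of the harmonic treatment. The gap of this pair moves by 0.1 kcal/mol, which lies within the 0.7 kcal/mol that covers eight cases of ten; and the order stands: the lower barrier is the methoxy member's in electronic energy and in free energy.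

How often such an estimate holds was counted on some computed cases of the class; for further cases it may hold less often.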